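`C[C:1]1=[C:4](c2cccnc2)[CH2:10][CH:7]=[CH:2][CH2:3]1`

Bonds to make and break, straight off: H10-H3 forms, H10-C10 breaks and C3-H3 breaks, in `C[C:1]1=[C:4](c2cccnc2)[CH2:10][CH:7]=[CH:2][CH2:3]1>>C[c:1]1[c:4](-c2cccnc2)[cH:10][cH:7][cH:2][cH:3]1.[H][H]`. The step drawn here, read from left to right, is a loss of dihydrogen from a cyclohexa-1,4-diene to an arene.

Reading the left side: a six-membered ring, with the atoms in order C1, C4, C10, C7, C2, C3. C1 carries the methyl group and C4 carries a pyridine ring, and these two atoms share one ring double bond. C2 and C7 share the other. C10 and C3 are the two ring carbons with two hydrogens each, and each of them gives up one: H10 comes off C10, H3 comes off C3. C10 sits between C4 and C7, and C3 sits between C1 and C2. Going round the ring from C10 to C3 there are two atoms in between either way, C4 and C1 on one side, C7 and C2 on the other. On the right the same six atoms form a benzene ring, with the methyl group still on C1 and the pyridine ring still on C4, and H10 and H3 have left as one molecule of dihydrogen. None of the bonds that form or break touches the pyridine ring. The new bond joins two hydrogens that start on different carbons.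

Ground rules for these notes come next. The level is B3LYP-D3(BJ)/def2-SVP in the gas phase and the energies are given in electronic energy, unless something else is named; a barrier is counted from the minimum at the reactant end of the path. Also, the bond orders are of Wiberg's kind, in the IAO basis.

Now walk along the path, eyes on H10-H3, H10-C10 and C3-H3. At 26% of the stretch of the path in which the bonds change the electronic energy at B3LYP-D3(BJ)/def2-SVP in the gas phase is 42.4 kcal/mol above the minimum at the reactant end of the path, with H10-H3 at 1.18 Å (bond order 0.26), H10-C10 at 1.39 Å (0.63), C3-H3 at 1.40 Å (0.62).

Do C3-H3 and H10-C10 change together or one after the other? Along the path C3-H3 and H10-C10 change together. And which of these two has come further by the transition state? C3-H3 and H10-C10 are about equally far along at the transition state.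

Where on the way does the transition state lie? The transition state lies at 35% of the stretch of the path in which the bonds change. How far have the bond changes come there? Judged by how far the bond changes have come at the transition state, 48% on average (under 40% early, over 60% late), the transition state is central; the per cent of the stretch says where it lies on the way, which is another measure. How high is it? For that saddle point the calculation finds a 45.2 kcal/mol barrier in electronic energy above the minimum at the reactant end of the path at B3LYP-D3(BJ)/def2-SVP in the gas phase. Beside it stands a 49.3 kcal/mol barrier in electronic energy above the minimum at the reactant end of the path at ωB97M-V/def2-TZVP//B3LYP-D3(BJ)/def2-SVP in the gas phase.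

Now back to H10-H3, and to the two carbons C10 and C3, on the other side of the saddle point. At 95% of the stretch of the path in which the bonds change the electronic energy at B3LYP-D3(BJ)/def2-SVP in the gas phase is 21.5 kcal/mol above the minimum at the reactant end of the path, with H10-H3 at 0.77 Å (bond order 0.93), H10-C10 at 2.10 Å (0.05), C3-H3 at 2.10 Å (0.05). At 95% of that stretch the path is not yet at its end: the energy there lies 24.0 kcal/mol above the minimum at the product end of the path. The calculation gives a reaction energy of -2.5 kcal/mol in electronic energy between the minima at the two ends of the path at B3LYP-D3(BJ)/def2-SVP in the gas phase.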